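`CO[B:7](OC)[CH2:3][C:1](c1cccnc1)=[O:5]`

One saddle point, and I keep seeing several barriers quoted for it: what exactly is "the barrier" of this step?

Begin with the two bonds that are made and broken, B7-O5 and B7-C3, in `CO[B:7](OC)[CH2:3][C:1](c1cccnc1)=[O:5]>>CO[B:7](OC)[O:5][C:1](c1cccnc1)=[CH2:3]`. B7-O5 forms and B7-C3 breaks. In the drawn product, C3-C1 rises to a double bond and C1-O5 drops to a single bond. Boron keeps its two methoxy groups, and the pyridine ring stays on C1. The step drawn here, read from left to right, is a 1,3-shift of boron from carbon to oxygen in an alpha-boryl ketone.

Several questions open here. How high does the saddle point stand over the reactant? How far does that height move with the kind of energy, how far with the level of theory, and how far with the medium?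

What follows is electronic energy at ωB97M-V/def2-TZVP on geometries from B3LYP-D3(BJ)/def2-SVP in the gas phase wherever nothing else is named, with each barrier counted from the reactant at its lowest located minimum. There the step has a barrier of 26.7 kcal/mol in electronic energy above the reactant at its lowest located minimum at ωB97M-V/def2-TZVP//B3LYP-D3(BJ)/def2-SVP in the gas phase.

Now walk through the kinds of energy, starting from that bare electronic value. The first stop is a barrier of 24.7 kcal/mol in electronic energy with zero-point energy above the reactant at its lowest located minimum at ωB97M-V/def2-TZVP//B3LYP-D3(BJ)/def2-SVP in the gas phase. Going from electronic energy to electronic energy with zero-point energy at B3LYP-D3(BJ)/def2-SVP in the gas phase lowers the barrier, counted from the reactant at its lowest located minimum, by 2.0 kcal/mol.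

The enthalpy of activation is the enthalpy of the saddle point minus that of the reactant, the heat taken up on the way to the saddle point at constant pressure. For the enthalpy, the calculation places the step at a barrier of 24.4 kcal/mol in enthalpy above the reactant at its lowest located minimum at ωB97M-V/def2-TZVP//B3LYP-D3(BJ)/def2-SVP in the gas phase. Going from electronic energy to enthalpy at B3LYP-D3(BJ)/def2-SVP in the gas phase lowers the barrier, counted from the reactant at its lowest located minimum, by 2.3 kcal/mol.

Free energy comes next, with a barrier of 25.6 kcal/mol in free energy (harmonic, 1 atm) above the reactant at its lowest located minimum at ωB97M-V/def2-TZVP//B3LYP-D3(BJ)/def2-SVP in the gas phase. Going from electronic energy to free energy (harmonic, 1 atm) at B3LYP-D3(BJ)/def2-SVP in the gas phase lowers the barrier, counted from the reactant at its lowest located minimum, by 1.1 kcal/mol. The treatment of the low modes is the next choice, and it brings a barrier of 25.2 kcal/mol in free energy (low modes after Grimme, 1 atm) above the reactant at its lowest located minimum at ωB97M-V/def2-TZVP//B3LYP-D3(BJ)/def2-SVP in the gas phase. Going from electronic energy to free energy (low modes after Grimme, 1 atm) at B3LYP-D3(BJ)/def2-SVP in the gas phase lowers the barrier, counted from the reactant at its lowest located minimum, by 1.5 kcal/mol. The standard state is the final choice of this kind. Its two variants appear as a barrier of 25.6 kcal/mol in free energy (harmonic, 1 M) above the reactant at its lowest located minimum at ωB97M-V/def2-TZVP//B3LYP-D3(BJ)/def2-SVP in the gas phase and as a barrier of 25.2 kcal/mol in free energy (low modes after Grimme, 1 M) above the reactant at its lowest located minimum at ωB97M-V/def2-TZVP//B3LYP-D3(BJ)/def2-SVP in the gas phase.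

Now hold the geometries still and change the level of theory. The barrier in electronic energy above the reactant at its lowest located minimum in the gas phase, always with the saddle point and the minima on both sides as optimised at B3LYP-D3(BJ)/def2-SVP, comes to 28.9 kcal/mol at B3LYP-D3(BJ)/def2-SVP, 27.9 kcal/mol at M06-2X/6-311+G(d,p), 26.1 kcal/mol at M06-2X/def2-TZVP, 26.4 kcal/mol at PBE0-D3(BJ)/def2-TZVP and 26.7 kcal/mol at ωB97M-V/def2-TZVP. Taken one at a time, in electronic energy in the gas phase, the change from B3LYP-D3(BJ)/def2-SVP to M06-2X/6-311+G(d,p)//B3LYP-D3(BJ)/def2-SVP moves the barrier, counted from the reactant at its lowest located minimum, by 1.0 kcal/mol, which counts as about the same. Next, in electronic energy in the gas phase, the change from B3LYP-D3(BJ)/def2-SVP to M06-2X/def2-TZVP//B3LYP-D3(BJ)/def2-SVP lowers the barrier, counted from the reactant at its lowest located minimum, by 2.8 kcal/mol. And in electronic energy in the gas phase, the change from B3LYP-D3(BJ)/def2-SVP to PBE0-D3(BJ)/def2-TZVP//B3LYP-D3(BJ)/def2-SVP lowers the barrier, counted from the reactant at its lowest located minimum, by 2.5 kcal/mol.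

What remains is the surrounding medium. Going from the gas phase to a conductor-like polarizable continuum model of acetonitrile at B3LYP-D3(BJ)/def2-SVP, in electronic energy, lowers the barrier, counted from the reactant at its lowest located minimum, by 1.3 kcal/mol, and going from the gas phase to the SMD (solvation model based on density) continuum model of acetonitrile at B3LYP-D3(BJ)/def2-SVP, in electronic energy, lowers the barrier, counted from the reactant at its lowest located minimum, by 1.1 kcal/mol. For the second solvent, going from the gas phase to a conductor-like polarizable continuum model of toluene at B3LYP-D3(BJ)/def2-SVP, in electronic energy, moves the barrier, counted from the reactant at its lowest located minimum, by 0.7 kcal/mol, which counts as about the same, and going from the gas phase to the SMD (solvation model based on density) continuum model of toluene at B3LYP-D3(BJ)/def2-SVP, in electronic energy, moves the barrier, counted from the reactant at its lowest located minimum, by 0.4 kcal/mol, which counts as about the same.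

Where does the step lead from here? The step has a reaction energy of -9.8 kcal/mol in electronic energy between the minima at the two ends of the path at B3LYP-D3(BJ)/def2-SVP in the gas phase. It also has a reaction energy of -9.7 kcal/mol in electronic energy between the minima at the two ends of the path at ωB97M-V/def2-TZVP//B3LYP-D3(BJ)/def2-SVP in the gas phase.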